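Question: in `C[C:6]1=[C:8](O)[C:3](=[O:2])[NH:9]C1>>C[C:6]1([C:8](O)=[C:3]=[O:2])C[NH:9]1`, on the way to the transition state, is it the hydroxyl-bearing ring carbon whose charge turns negative by the greatest amount?

Answer: The reactant `C[C:6]1=[C:8](O)[C:3](=[O:2])[NH:9]C1` is a five-membered lactam with a ring double bond that bears a methyl group at one end and a hydroxyl group at the other. The product `C[C:6]1([C:8](O)=[C:3]=[O:2])C[NH:9]1` is an aziridine with a hydroxyketene group on its methyl-bearing carbon. N9-C6 forms and N9-C3 breaks.

Atom by atom, the IAO charge, at B3LYP-D3(BJ)/def2-SVP, in e at the reactant end of the path, then at the transition state, then at the product end: C6 -0.05, 0.16, 0.12; C8 0.14, -0.04, -0.02; C3 0.39, 0.34, 0.40; N9 -0.33, -0.35, -0.42; O2 -0.50, -0.42, -0.27. C8 is the ring carbon that bears the hydroxyl group and sits between the carbonyl carbon and the methyl-bearing carbon, and on the way to the transition state C8 has become more negative by 0.18 e: the largest such shift among the labelled atoms. C6 is the methyl-bearing end of the ring double bond, next to the ring methylene group, and the largest shift toward positive charge among the labelled atoms on the way to the transition state is C6's: 0.21 e. Most of the shift in charge on the labelled atoms is done by the transition state.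

Bond by bond, the Wiberg order (IAO basis, at B3LYP-D3(BJ)/def2-SVP) at the reactant end of the path, the transition state, the product end: N9-C6 0.04, 0.59, 0.96; N9-C3 1.20, 0.58, 0.02; C8-C6 1.67, 1.10, 0.97; C3-C8 0.98, 1.41, 1.62; C3-O2 1.66, 1.77, 2.06. N9 is the lactam nitrogen, with one hydrogen, joined as drawn to the carbonyl carbon and the ring methylene group, and in the mode that belongs to the single imaginary frequency of 646i cm-1 at the transition state, N9-C6 has the largest share of the stretching of the two forming and breaking bonds: 81%. The Wiberg orders of an atom's own changing bonds, summed at the reactant end of the path, then at the transition state, then at the product end: C8 (C8-C6 and C3-C8): 2.65, 2.51, 2.59, with a value at the transition state that is neither its lowest nor its highest by as much as 0.10; C6 (N9-C6 and C8-C6): 1.71, 1.69, 1.93, with a value at the transition state that is neither its lowest nor its highest by as much as 0.10. For this contraction of the lactam ring to the aziridine, the computed path has a 92.7 kcal/mol barrier in electronic energy above the minimum at the reactant end of the path at ωB97M-V/def2-TZVP//B3LYP-D3(BJ)/def2-SVP in the gas phase.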